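`COc1ncc(-c2ccc3ncc(C(=O)[N:3]4[CH2:4][CH2:1][CH:2]([O:5]C(=O)c5ccccc5)[CH2:6][CH2:7]4)n3c2)cc1NS(=O)(=O)c1ccc(F)cc1F`

I start with what hangs on the ring. At N3 sits a carbonyl, an amide link out to a fused imidazopyridine, and that bicycle carries a methoxypyridine with a difluorophenyl sulfonamide at its far end. At C2 sits O5, the oxygen of a benzoate ester. Here is the whole molecule. `COc1ncc(-c2ccc3ncc(C(=O)[N:3]4[CH2:4][CH2:1][CH:2]([O:5]C(=O)c5ccccc5)[CH2:6][CH2:7]4)n3c2)cc1NS(=O)(=O)c1ccc(F)cc1F`

What happens here is a piperidine ring moving out of its chair. The atoms that move are C7-C6-C2-C1-C4-N3, the full ring, closed by the bond from N3 to C7. Every bond stays in place, and only the fold of the ring changes. C4 and C7 flank the nitrogen, C1 and C6 flank C2, and C2 sits across the ring from N3. The amide and the ester therefore mark its opposite ends. Both geometries and energies were obtained with OrbMol v2 (a neural network potential).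

Now my questions. Does O5 point axial or equatorial at the start? O5 on C2 is equatorial in the starting chair. Which form does the ring reach from there? The two minima are a chair and a twist-boat. N3 carries the carbonyl, and I want to follow it. Is it pyramidal at the start, and does it turn planar along the way? The total of the bond angles around N3 is about 355° in the chair, 359° at the transition state and about 360° in the twist-boat. Does the pucker of the ring deepen during the motion? The total pucker of the ring moves from 0.57 Å through 0.60 Å at the transition state to 0.75 Å.

I turn to the energies. The potential imitates ωB97M-V/def2-TZVPD. What does this motion cost me? Barriers start from the starting form, in gas-phase electronic energy. The ring makes a climb of 8.0 kcal/mol to the saddle point. The path started from one starting conformer. The step ends 3.5 kcal/mol above its start. I also note a barrier of 4.5 kcal/mol for the way back. The opposite chair lies beyond this step and was not calculated.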